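`C=C[N:2]=[N+:6]=[N-:9].FC(F)(F)C[C:8]#[CH:3]>>C=C[n:2]1[n:6][n:9][cH:3][c:8]1CC(F)(F)F`

`CC(C)[N:2]=[N+:6]=[N-:9].FC(F)(F)C[C:8]#[CH:3]>>CC(C)[n:2]1[n:6][n:9][cH:3][c:8]1CC(F)(F)F`

One class holds both reactions shown: taken from left to right as drawn, either one is a 1,3-dipolar cycloaddition of an azide to an alkyne.

Only the group on N2 differs: vinyl in the vinyl member, isopropyl in the isopropyl member. Left-hand side of each: two molecules. One is the organic azide, a chain N2, N6, N9 with a formal plus on N6 and a formal minus on N9. The other is the alkyne shared by both members, with hydrogen on C3 and, on C8, a methylene that carries the trifluoromethyl group. Right-hand side of each: one molecule, with a five-membered ring of three nitrogens and two carbons, and the formal charges gone. Ring order: N2, N6, N9, C3, C8, back to N2. Two new bonds in both members: N2-C8 forms and N9-C3 forms. No bond breaks. The triple bond of the alkyne is gone from the right-hand side, as is the azide's chain of double bonds; C8-C3 and N6-N9 stand there as ring bonds. Position of the changed group: directly on N2, an atom that takes a new bond. On the left-hand side it sits on the end of the azide chain. On the right-hand side it sits on a ring nitrogen, next to C8, which carries the methylene.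

One definition serves both members: right-hand side less left-hand side, taken between the separate, relaxed molecules of the two sides; only the level changes; the reaction energies stay electronic and in the gas phase; the structures of reactants and products were optimised once, at B3LYP-D3(BJ)/def2-SVP, and both levels use them; two reaction energies within 1.0 kcal/mol of each other are too close to call; otherwise the more negative one is named as the lower.

The vinyl member's reaction energy at B3LYP-D3(BJ)/def2-SVP amounts to -72.3 kcal/mol, the isopropyl member's to -76.7 kcal/mol: the isopropyl member is lower in reaction energy by 4.4 kcal/mol.

Taken at B3LYP-D3(BJ)/def2-TZVP, the reaction energy is -64.0 kcal/mol in the vinyl member's case and -67.3 kcal/mol in the isopropyl member's: the isopropyl member is lower in reaction energy by 3.3 kcal/mol.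

Subtracting the vinyl member's reaction energy from the isopropyl member's gives the energy of a formal exchange: the isopropyl member's reaction forwards, the vinyl member's backwards.

On going from B3LYP-D3(BJ)/def2-SVP to B3LYP-D3(BJ)/def2-TZVP the reaction energy of the vinyl member shifts by +8.3 kcal/mol, the one of the isopropyl member by +9.4 kcal/mol; with its sign, the difference is -4.4 kcal/mol before and -3.3 kcal/mol after the change, 1.1 kcal/mol apart.

For 420 pairs from 327 reactions of the class, one reaction energy shifts by 8.3 kcal/mol and a pair's difference by 0.5 kcal/mol (median sizes); in eight pairs out of ten the difference changes by 0.9 kcal/mol at most; for the 264 pairs that can be ranked at B3LYP-D3(BJ)/def2-SVP, the ranking at B3LYP-D3(BJ)/def2-TZVP is the same in 236, reversed in none and too close to call in 28; this pair is part of that count.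

Given a further pair from this class, estimate the difference at B3LYP-D3(BJ)/def2-TZVP by the one at B3LYP-D3(BJ)/def2-SVP; eight times out of ten the two lie within 0.9 kcal/mol; in 236 of the 264 ranked pairs the lower member stays the same; the 0.5 kcal/mol of a difference compares with 8.3 kcal/mol for a reaction energy on its own: at least double; whether either level is right in itself, these counts do not say.

The rule, applied to this pair, misses by 1.1 kcal/mol, outside the 0.9 kcal/mol allowed; the ranking is the same both times: the isopropyl member lies lower at B3LYP-D3(BJ)/def2-SVP and at B3LYP-D3(BJ)/def2-TZVP.

How often such an estimate holds was counted on some computed cases of the class; for further cases it may hold less often.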